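Question: by which bond changes can `C=CCC(=O)O` rearrange or fragment in three rival channels, how far has each bond changed at each saddle point, and what barrier does each channel have?

All three channels share one reactant, an acid with a vinyl group, a methylene group and a carboxyl group in a row. They share a second feature as well: in each, the reacting atoms form a ring of four atoms at the transition state. What differs is which four atoms make up that ring.

Channel 3 is written `O[C:4](CC=[CH2:5])=[O:3]>>O[C:4]1([OH:3])CC=[CH:5]1`. The terminal vinyl carbon C5 bonds to the carboxyl carbon C4, and the new bond C4-C5 forms. The hydrogen H5 changes partner: C5-H5 breaks and O3-H5 forms. C4-O3 drops to a single bond. The product `OC1(O)C=CC1` is a four-membered carbon ring that bears two hydroxyl groups on one carbon.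

Channel 1 is written `C=[CH:9][CH2:8][C:4](O)=[O:3]>>C=[CH:9][O:3][C:4](O)=[CH2:8]`. Here the inner vinyl carbon C9 changes its partner from the methylene carbon to the carbonyl oxygen: C9-O3 forms and C8-C9 breaks. C8-C4 rises to a double bond, and C4-O3 drops to a single bond. The product `C=COC(=C)O` is one open-chain molecule.

Channel 2 is written `C=[CH:9][CH2:8][C:4](=O)[OH:6]>>O=[C:4]=[CH2:8].C=[CH:9][OH:6]`. The hydroxyl oxygen O6 is the one that bonds to C9. C9-O6 forms, while C8-C9 breaks and C4-O6 breaks. C8-C4 rises to a double bond. Two molecules result, `C=C=O` and `C=CO`.

Three things are open. How far has each bond changed at its saddle point? How evenly do the bonds of one channel share the change? How high is each barrier?

A word on the measure: the bond orders are of Wiberg's kind, in the IAO basis, at B3LYP-D3(BJ)/def2-SVP on the data set's geometries.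

For channel 3, C4-C5 has made 25% of its change in bond order at the transition state of channel 3, O3-H5 has made 69% of its change in bond order, and C5-H5 has made 78% of its change in bond order. Comparing the hydrogen's new bond with the ring-closing bond, O3-H5 is further along than C4-C5 at the transition state of channel 3, and C5-H5 is further along than C4-C5 at the transition state of channel 3. As an overall figure, on average the three forming and breaking bonds stand at 58% of their change in bond order at the transition state of channel 3.

For channel 1, C9-O3 has made 51% of its change in bond order at the transition state of channel 1, and C8-C9 has made 54% of its change in bond order. Set side by side, C8-C9 and C9-O3 are about equally far along at the transition state of channel 1.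

For channel 2, C9-O6 has made 62% of its change in bond order at the transition state of channel 2, C8-C9 has made 25% of its change in bond order, and C4-O6 has made 82% of its change in bond order. Among these three bonds, at the transition state of channel 2, C4-O6 is further along than C9-O6, and C9-O6 is further along than C8-C9 at the transition state of channel 2.

Where does each saddle point stand between its two sides? In the calculation, the transition state is central in all three channels. How evenly is the change shared within each? The channels line up as follows, in rising order of the synchronicity at the transition state: channel 3, 0.72, and channel 2, 0.73, about the same; channel 1, 0.97.

Now the energies, with their convention: energies are given in electronic energy at B3LYP-D3/TZVP in the gas phase, unless something else is named, and a barrier is counted from the reactant as the data set optimised it on its own. The energies are the RGD1 data set's own, at B3LYP-D3/TZVP; the set assigned each saddle point to its reaction with a trained classifier and reports no path followed from any of them at a DFT level; bond orders and charges are ours, at B3LYP-D3(BJ)/def2-SVP on the data set's geometries.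

The computed barriers stand in rising order of the barrier in electronic energy at B3LYP-D3/TZVP in the gas phase (above the reactant as the data set optimised it on its own): channel 1, 90.6 kcal/mol, and channel 3, 90.8 kcal/mol, about the same; channel 2, 96.7 kcal/mol. For the first pair of channels, the barrier in electronic energy at B3LYP-D3/TZVP in the gas phase (above the reactant as the data set optimised it on its own) of channel 3 and that of channel 1 lie 0.2 kcal/mol apart, which counts as about the same. For the fragmentation, the barrier in electronic energy at B3LYP-D3/TZVP in the gas phase (above the reactant as the data set optimised it on its own) of channel 2 lies 6.1 kcal/mol above that of channel 1.

No winner is named among these channels: the data set holds further channels from this reactant that are not told here.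

What remains is the energy of each product side, given in rising order of the reaction energy in electronic energy at B3LYP-D3/TZVP in the gas phase (between the molecules of the two sides, each as the data set optimised it on its own): channel 1, 34.5 kcal/mol; channel 2, 40.9 kcal/mol; channel 3, 42.2 kcal/mol.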